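`N#C[C:2]#[N+:9][O-:1].O=C1CCC[CH:6]=[C:8]1F>>N#C[C:2]1=[N:9][O:1][C@H:6]2CCCC(=O)[C@@:8]12F`

`N#C[C:2]#[N+:9][O-:1].C[C:8]1=[CH:6]CCCC1=O>>C[C@:8]12C(=O)CCC[C@H:6]1[O:1][N:9]=[C:2]2C#N`

Each of the two reactions drawn here, read from left to right, is a 1,3-dipolar cycloaddition of a nitrile oxide to an alkene.

One group separates the two structures: the alkene carbon C8 carries a fluorine in the fluoro member and a methyl group in the methyl member. The nitrile oxide is the same molecule each time: its carbon C2 carries a cyano group and is triple-bonded to N9, and N9, formally positive, is joined to O1, formally negative. The partner is a cyclohexenone, a six-membered ring holding a ketone. Its double bond runs between C6, which carries one hydrogen, and C8, which is attached to the ketone carbon. Three methylene groups complete the ring. In both members two bonds form, C2-C8 and O1-C6, and none breaks. C2-N9 drops to a double bond and C8-C6 drops to a single bond. The changed group stands directly on a reacting atom, at one end of the new C2-C8 bond. Each product has a five-membered ring of C2, N9, O1, C6 and C8, sharing C6 and C8 with the six-membered ring. The cyano group stays on C2, the ketone stays intact, and C8 ends up bonded to C2, C6, the ketone carbon and the fluorine or methyl group.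

Which barrier is the lower is said only for gaps over 1.0 kcal/mol; for either member a barrier is the height above the separated molecules; every barrier below is an electronic energy in the gas phase; no structure is optimised anew for either level: the geometries are those of B3LYP-D3(BJ)/def2-SVP.

At B3LYP-D3(BJ)/def2-SVP the barrier is 11.4 kcal/mol for the fluoro member and 9.4 kcal/mol for the methyl member: the methyl member has the lower barrier, by 2.0 kcal/mol.

The fluoro member comes to a barrier of 14.5 kcal/mol at ωB97M-V/def2-TZVP, the methyl member to one of 12.7 kcal/mol: the two lie 1.8 kcal/mol apart, and the methyl member has the lower barrier.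

The change from B3LYP-D3(BJ)/def2-SVP to ωB97M-V/def2-TZVP moves the fluoro member's barrier by +3.1 kcal/mol and the methyl member's by +3.3 kcal/mol; the gap, the methyl member's barrier less the fluoro member's, goes from -2.0 kcal/mol to -1.8 kcal/mol: a move of 0.2 kcal/mol.

With 781 pairs of 884 reactions of this class counted, a single barrier moves by a median of 4.8 kcal/mol, the gap of a pair by a median of 0.3 kcal/mol, signs left aside; eight of ten gaps stay within 0.6 kcal/mol; of the 445 pairs whose gap is called at B3LYP-D3(BJ)/def2-SVP, the order at ωB97M-V/def2-TZVP is the same in 409, the reverse in none and too close to call in 36; this pair is among those counted.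

Turning to a further pair of the class, carry the gap over from B3LYP-D3(BJ)/def2-SVP to ωB97M-V/def2-TZVP unchanged and allow 0.6 kcal/mol, which covers eight cases of ten; a single barrier is another matter: its median move, 4.8 kcal/mol, is at least twice the gap's, 0.3 kcal/mol; these numbers leave aside how near either level comes to the truth.

Here the gap moves by 0.2 kcal/mol, which is within the allowance of 0.6 kcal/mol; the methyl member has the lower barrier at B3LYP-D3(BJ)/def2-SVP and at ωB97M-V/def2-TZVP alike: the order holds.

How often such an estimate holds was counted on some computed cases of the class; for further cases it may hold less often.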